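As drawn in `CCOC(C)(C)[CH:9]=[O+:8][BH3-:6]>>CCOC(C)(C)[CH2:9][O:8][BH2:6]`, the carbon C9 of the reactant carries one hydrogen and a saturated neighbour, a quaternary carbon bearing two methyl groups and an ethoxy group. The ethoxy oxygen lies two bonds from C9. C9 is doubly bonded to the carbonyl oxygen O8, which bears a formal positive charge and is joined to the boron atom B6. B6 holds three hydrogens, one of them H6, and bears a formal negative charge. The reactant is borane attached through B6 to the carbonyl oxygen of an aldehyde whose formyl carbon C9 stands on that quaternary centre. In the step, H6 passes from boron to carbon: the B6-H6 bond breaks, the H6-C9 bond forms, and C9-O8 drops to a single bond. In the product, C9 is a methylene carbon bearing two hydrogens, and the neutral O8 links it to B6, which now bears two hydrogens. This reaction's class has a card (the numbers of one class's reactions, counted together), which rests on 44 reactions of our own computing; each is, as drawn, a hydride shift from boron to carbon in the Lewis adduct of a borane and a carbonyl compound; these reactions all start from the adduct of formaldehyde, an aldehyde whose formyl group stands on a saturated carbon, methyl glyoxylate, or a ketone, and borane or dimethylborane, and have their barrier counted from that adduct, not from the free reactants. Energies are electronic energies at ωB97M-V/def2-TZVP//B3LYP-D3(BJ)/def2-SVP in the gas phase; a barrier counts from the minimum at the reactant end of the path. Half of the card's barriers lie under 13.2 kcal/mol, half over it; the middle eight tenths reach from 11.0 kcal/mol to 14.8 kcal/mol. For a member left out, the estimate by the others' median lies 1.1 kcal/mol from its calculated barrier on the mean; it comes within two kcal/mol for 82% of the members. The estimate for this reaction is 13.2 kcal/mol: the median of the members beside it. Computed for this reaction itself, the barrier is 13.3 kcal/mol. Against the card's middle eight tenths this barrier lies inside the span. At 0.1 kcal/mol too low, the estimate's miss is smaller than the card's mean error of 1.1 kcal/mol. At the saddle point, for H6-C9 the card's middle eight tenths run from 1.95 Å to 2.12 Å, the card's estimate is 2.06 Å, the calculated length 2.06 Å; for B6-H6 the card's middle eight tenths run from 1.24 Å to 1.26 Å, the card's estimate is 1.24 Å, the calculated length 1.25 Å.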